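`c1cc[c:9]([O:3]/[CH:8]=[N:2]/c2ccoc2)cc1>>c1cc[c:9]([N:2](c2ccoc2)[CH:8]=[O:3])cc1`

`Fc1ccccc1/[N:2]=[CH:8]/[O:3][c:9]1ccccc1>>Fc1ccccc1[N:2]([CH:8]=[O:3])[c:9]1ccccc1`

Taken from left to right as drawn, each of the two reactions is a Chapman rearrangement.

The 3-furyl member and the 2-fluorophenyl member share the same reacting atoms: C9, the ring carbon of an unsubstituted phenyl group, and the chain O3, C8, N2. On the left-hand side of each reaction stands a single molecule in which the phenyl group is attached through C9 to O3, O3 is singly bonded to C8, and C8 is doubly bonded to N2. On the right-hand side stands a single molecule again, a formamide, in which N2 carries the phenyl group and C8 ends in a carbonyl oxygen, O3. In both members, C9-N2 is the new bond and C9-O3 is lost. O3-C8 rises to a double bond, and C8-N2 drops to a single bond.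

The one group changed from member to member is the ring on N2. In the 3-furyl member it is a five-membered ring with one ring oxygen, three bonds from N2. In the 2-fluorophenyl member it is a six-membered carbon ring with a fluorine atom on the ring carbon next to the point of attachment, also three bonds from N2. On both sides of each reaction, this group stands directly on N2, an atom whose bonds change.

Both reaction energies are defined alike: the difference between the reactant and the product, each at its lowest located minimum, with the left-hand side subtracted; lower means further towards the negative; at 1.0 kcal/mol or less apart, two reaction energies are too close to call; the reaction energies compared come from the single level B3LYP-D3(BJ)/def2-SVP, for the gas phase; the four numbers rest on the structures optimised at B3LYP-D3(BJ)/def2-SVP, on which the harmonic frequencies are computed at the same level; each free energy is that of ideal gases at 1 atm and 298.15 K.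

In electronic energy, -19.3 kcal/mol is computed as the reaction energy of the 3-furyl member, -17.3 kcal/mol as that of the 2-fluorophenyl member, so that the 3-furyl member lies 2.0 kcal/mol lower.

Taken in free energy, the reaction energy is -17.9 kcal/mol in the 3-furyl member's case and -15.5 kcal/mol in the 2-fluorophenyl member's; the 3-furyl member's reaction energy is the lower of the two, by 2.4 kcal/mol.

The difference, the 2-fluorophenyl member's reaction energy less the 3-furyl member's, is itself a reaction energy: that of a formal exchange, the 2-fluorophenyl member's reaction run forwards and the 3-furyl member's run backwards.

From electronic energy to free energy, +1.4 kcal/mol is the shift of the 3-furyl member's reaction energy and +1.8 kcal/mol that of the 2-fluorophenyl member's; the difference between the two changes by 0.4 kcal/mol, from +2.0 kcal/mol to +2.4 kcal/mol.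

The count for this class covers 178 pairs built from 132 reactions: 0.5 kcal/mol is the median size of a difference's change, 1.0 kcal/mol that of a reaction energy's shift; in eight pairs out of ten the change is 0.9 kcal/mol or less; a lower member can be named in electronic energy in 67 pairs: in free energy the same member is lower in 55, the other in none, and the call is too close in 12; this pair was itself counted for the class.

For one more pair from the class, take the difference as it stands in electronic energy and use that value in free energy: eight pairs out of ten stay within 0.9 kcal/mol; the lower member stays the lower in 55 of 67 pairs that can be ranked; single reaction energies are shifted at least twice as much, 1.0 kcal/mol against 0.5 kcal/mol in the median; agreement between the two settings is counted; the accuracy of the harmonic treatment is a separate matter.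

Carried over unchanged, this pair's difference would be off by 0.4 kcal/mol, within the 0.9 kcal/mol allowed; and the 3-furyl member keeps the lower reaction energy from electronic energy to free energy.

How often such an estimate holds was counted on some computed cases of the class; for further cases it may hold less often.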